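Exam question: how high is the barrier of the step `C[C:2]1(C)[CH:5]=[CH:8][CH:3]=[C:9](c2ncco2)[S:7]1>>C[C:2](C)=[CH:5]/[CH:8]=[CH:3]\[C:9](c1ncco1)=[S:7]`, and what does that height depend on among the settings calculated?

S7-C2 breaks. S7-C9 rises to a double bond, C2-C5 rises to a double bond and C8-C3 rises to a double bond. C5-C8 drops to a single bond and C3-C9 drops to a single bond. C2 carries two methyl groups, and C9 carries a five-membered ring holding one nitrogen and one oxygen.

As drawn, from left to right, this step is a six-electron ring opening of a 2H-thiopyran, in which the bond from sulfur to the saturated ring carbon breaks, to an open-chain thiocarbonyl compound with a cis middle double bond.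

How high does the saddle point stand above the reactant? How far does that height move with the kind of energy? How far does it move with the level of theory on fixed geometries, and how far with a solvent? Where does the step end?

The setting, unless another is named: electronic energy, ωB97M-V/def2-TZVP//B3LYP-D3(BJ)/def2-SVP, the gas phase; a barrier is measured from the reactant at its lowest located minimum. The starting number of the answer is a barrier of 32.1 kcal/mol at ωB97M-V/def2-TZVP//B3LYP-D3(BJ)/def2-SVP in the gas phase, in electronic energy, above the reactant at its lowest located minimum.

Zero-point energy comes next, and the step has a barrier of 30.8 kcal/mol at ωB97M-V/def2-TZVP//B3LYP-D3(BJ)/def2-SVP in the gas phase, in electronic energy with zero-point energy, above the reactant at its lowest located minimum. Enthalpy is the next kind, with a barrier of 30.8 kcal/mol at ωB97M-V/def2-TZVP//B3LYP-D3(BJ)/def2-SVP in the gas phase, in enthalpy, above the reactant at its lowest located minimum. Free energy brings a barrier of 30.5 kcal/mol at ωB97M-V/def2-TZVP//B3LYP-D3(BJ)/def2-SVP in the gas phase, in free energy (harmonic, 1 atm), above the reactant at its lowest located minimum. Treating the low modes after Grimme, the calculation arrives at a barrier of 30.6 kcal/mol at ωB97M-V/def2-TZVP//B3LYP-D3(BJ)/def2-SVP in the gas phase, in free energy (low modes after Grimme, 1 atm), above the reactant at its lowest located minimum. The standard state of a free energy for a dissolved species is the reference concentration at which each species is counted, in place of a reference pressure. At that reference, the harmonic treatment has a barrier of 30.5 kcal/mol at ωB97M-V/def2-TZVP//B3LYP-D3(BJ)/def2-SVP in the gas phase, in free energy (harmonic, 1 M), above the reactant at its lowest located minimum. The low-mode treatment at the same reference has a barrier of 30.6 kcal/mol at ωB97M-V/def2-TZVP//B3LYP-D3(BJ)/def2-SVP in the gas phase, in free energy (low modes after Grimme, 1 M), above the reactant at its lowest located minimum.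

The geometries now stay as they are, while the level of theory changes. With the saddle point and the minima on both sides kept as optimised at B3LYP-D3(BJ)/def2-SVP, the barrier in electronic energy above the reactant at its lowest located minimum in the gas phase comes to 23.9 kcal/mol at B3LYP-D3(BJ)/def2-SVP, 29.6 kcal/mol at M06-2X/6-311+G(d,p), 29.8 kcal/mol at M06-2X/6-31G(d), 30.7 kcal/mol at M06-2X/def2-TZVP and 32.1 kcal/mol at ωB97M-V/def2-TZVP. Taken against the geometry's own level, from B3LYP-D3(BJ)/def2-SVP to M06-2X/6-31G(d)//B3LYP-D3(BJ)/def2-SVP the barrier, counted from the reactant at its lowest located minimum, rises by 5.9 kcal/mol; both barriers are in electronic energy in the gas phase. Next, from B3LYP-D3(BJ)/def2-SVP to M06-2X/6-311+G(d,p)//B3LYP-D3(BJ)/def2-SVP the barrier, counted from the reactant at its lowest located minimum, rises by 5.7 kcal/mol; both barriers are in electronic energy in the gas phase. Then, from B3LYP-D3(BJ)/def2-SVP to M06-2X/def2-TZVP//B3LYP-D3(BJ)/def2-SVP the barrier, counted from the reactant at its lowest located minimum, rises by 6.8 kcal/mol; both barriers are in electronic energy in the gas phase.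

Two solvents remain, each in two continuum models. For the first solvent, the barrier, counted from the reactant at its lowest located minimum, moves by 0.1 kcal/mol, which counts as about the same, on the way from the gas phase into a conductor-like polarizable continuum model of toluene, at B3LYP-D3(BJ)/def2-SVP, in electronic energy. In its other model, the barrier, counted from the reactant at its lowest located minimum, moves by 0.3 kcal/mol, which counts as about the same, on the way from the gas phase into the SMD (solvation model based on density) continuum model of toluene, at B3LYP-D3(BJ)/def2-SVP, in electronic energy. For the second solvent, the barrier, counted from the reactant at its lowest located minimum, moves by 0.2 kcal/mol, which counts as about the same, on the way from the gas phase into a conductor-like polarizable continuum model of acetonitrile, at B3LYP-D3(BJ)/def2-SVP, in electronic energy. In its other model, the barrier, counted from the reactant at its lowest located minimum, moves by 0.2 kcal/mol, which counts as about the same, on the way from the gas phase into the SMD (solvation model based on density) continuum model of acetonitrile, at B3LYP-D3(BJ)/def2-SVP, in electronic energy.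

Last comes the end of the path, the open-chain product. The step has a 17.4 kcal/mol reaction energy at B3LYP-D3(BJ)/def2-SVP in the gas phase, in electronic energy, between the minima at the two ends of the path. The step also has a 23.5 kcal/mol reaction energy at ωB97M-V/def2-TZVP//B3LYP-D3(BJ)/def2-SVP in the gas phase, in electronic energy, between the minima at the two ends of the path.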